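What does the transition state of this step look like, and what does it cost to reach it: `C[C@H]1[C@H]([N+](=O)[O-])[C@@H:4]2[CH:1]=[CH:6][C@H:7]1[C:5](=O)[O:3]2>>O=[C:5]=[O:3].C[C@H]1[C@H]([N+](=O)[O-])[CH:4]=[CH:1][CH:6]=[CH:7]1`?

The forecaster pictured the bridge of C5 and O3 leaving as carbon dioxide in one movement, with both bonds stretched at a single transition state. Let us take the structures slowly and see what led to that picture. The drawing shows a six-membered carbon ring spanned by an ester bridge. The bridge runs from C7 through C5 to O3 and on to C4. C1 and C6 carry the ring's double bond. The methyl group stands on the ring carbon next to C7, and the nitro group stands on the ring carbon next to C4. Two bonds break, C7-C5 and C4-O3. C1-C4 and C7-C6 rise to double bonds, C6-C1 drops to a single bond, and O3-C5 rises to a double bond. As drawn, from left to right, this step is a retro-Diels-Alder loss of carbon dioxide from the bicyclic adduct of a 2-pyrone and an alkene.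

Now the reasoning about the lengths. The forecaster reasoned that the polar C4-O3 bond would lengthen smoothly, with the forming carbon dioxide taking up electron density. It reasoned that C4 would be stabilised as it went planar beside the double bond between C1 and C6. The nonpolar C7-C5 bond was thought to lag somewhat. The forecaster argued that a carbon-carbon bond would be intrinsically longer than a carbon-oxygen bond. The forecaster concluded that C7-C5 would end up the longer of the two distances at the transition state.

The reasoning about the cost came next. The forecaster judged that both bonds would have to stretch far before delocalisation over the six reacting atoms paid anything back. It assumed that the methyl and nitro groups would matter little for the barrier. The forecaster guessed a figure for the barrier from that cost, and it expected a transition state central along the path.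

Let us turn to the calculation, beginning with the saddle point itself, which carries a single imaginary frequency of 497i cm-1. Of the stretching of the two breaking bonds in the imaginary mode, C7-C5 makes up 62%.

Take the carbon-carbon bond. The path starts with C7-C5 measuring 1.53 Å at the reactant end of the path and arrives at C7-C5 measuring 1.77 Å at the transition state. The forecast of 2.30 Å for C7-C5 is 0.53 Å longer than the calculated value.

The carbon-oxygen bond comes next, with C4-O3 measuring 1.45 Å at the reactant end of the path and then C4-O3 measuring 2.18 Å at the transition state. The forecast of 2.15 Å for C4-O3 is 0.03 Å shorter than the calculated value and counts as a hit.

How far have the bonds come in electronic terms? By bond order is meant the Wiberg bond order in the IAO basis, by charge the IAO charge, at B3LYP-D3(BJ)/def2-SVP. The optimised saddle point has a bond order of 0.61 for C7-C5 at the transition state and a bond order of 0.27 for C4-O3. Around the ring it has a bond order of 1.26 for C7-C6, a bond order of 1.45 for C1-C4 and a bond order of 1.44 for C6-C1. In the departing molecule there is a bond order of 1.49 for O3-C5. C7-C5 stands at 35% of its change in bond order, and C4-O3 stands at 70% of its change in bond order. On average the two breaking bonds stand at 53% of their change in bond order. The blind forecast that the transition state would be central holds: the transition state is central.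

That leaves the energies you asked about. What follows is electronic energy at ωB97M-V/def2-TZVP on geometries from B3LYP-D3(BJ)/def2-SVP in the gas phase, with each barrier counted from the reactant at its lowest located minimum, wherever nothing else is named. For the step as drawn, the calculation arrives at a reaction energy that comes to -2.1 kcal/mol between the separate, relaxed molecules of the two sides, in electronic energy at ωB97M-V/def2-TZVP//B3LYP-D3(BJ)/def2-SVP in the gas phase. The climb to the saddle point comes out as a barrier of 39.5 kcal/mol above the reactant at its lowest located minimum, in electronic energy at ωB97M-V/def2-TZVP//B3LYP-D3(BJ)/def2-SVP in the gas phase. The blind forecast of 33.0 kcal/mol for the barrier in electronic energy above the reactant at its lowest located minimum at ωB97M-V/def2-TZVP//B3LYP-D3(BJ)/def2-SVP in the gas phase lies 6.5 kcal/mol under the calculated value.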